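`Br[C:8](=[CH2:9])[CH:6]=[O:7].CCO[CH:1]=[CH2:5]>>CCO[C@@H:1]1[CH2:9][C:8](Br)=[CH:6][O:7][CH2:5]1` shows two new bonds, C9-C1 forms and O7-C5 forms, joining an aldehyde that bears a brominated vinyl group to an ethyl vinyl ether. The product as drawn is a six-membered ring that holds one oxygen atom, one double bond, the bromine and the ethoxy group. As to the names of the two molecules, partner A is `[CH2:9]=[C:8](Br)[CH:6]=[O:7]`, which bears C6, O7, C8 and C9, and partner B is `[CH2:5]=[CH:1]OCC`, which bears C1 and C5. In the calculation, where the path begins, the two partners lie side by side in one complex.

In the order reactant end of the path, transition state, product end, the bonds that change have these Wiberg orders (IAO basis, at B3LYP-D3(BJ)/def2-SVP): C9-C1 0.00, 0.49, 0.96; O7-C5 0.01, 0.37, 0.93; C8-C6 1.02, 1.39, 1.78; C9-C8 1.86, 1.36, 1.03; C6-O7 1.87, 1.46, 1.07; C1-C5 1.82, 1.37, 0.98.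

C9-C1 makes up 68% of the stretching of the two forming bonds in the transition state's imaginary mode (612i cm-1): the largest share.

Atom by atom, the IAO charge, at B3LYP-D3(BJ)/def2-SVP, in e at the reactant end of the path, the transition state, the product end: C9 -0.23, -0.22, -0.27; C8 -0.10, -0.14, -0.14; C6 0.26, 0.13, 0.04; O7 -0.38, -0.41, -0.33; C1 0.08, 0.06, 0.09; C5 -0.41, -0.20, -0.06.

C6 is the carbon of the aldehyde group, bonded to the oxygen O7 on one side and to the bromine-bearing carbon C8 on the other; the largest shift toward negative charge among the labelled atoms on the way to the transition state is C6's: 0.13 e. C5 is the methylene end of the vinyl ether, the carbon that becomes bonded to the aldehyde oxygen in the ring, and among the labelled atoms C5 has become more positive by 0.21 e on the way to the transition state, more than any other. For the molecule with the ethoxy group taken whole, partner B as a whole bears a net charge of +0.22 e at the transition state: it has given up that much negative charge to the other partner.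

The Wiberg orders of an atom's own changing bonds, summed at the reactant end of the path, then at the transition state, then at the product end: C6 (C8-C6 and C6-O7): 2.89, 2.85, 2.85, with less than 0.10 between the three; C5 (O7-C5 and C1-C5): 1.83, 1.74, 1.91, with a value at the transition state that is neither its lowest nor its highest by as much as 0.10.

At the exo transition state the reacting atoms form a ring of six atoms, and for the passage through it the calculation gives a barrier in electronic energy above the separated molecules at ωB97M-V/def2-TZVP//B3LYP-D3(BJ)/def2-SVP in the gas phase that comes to 31.9 kcal/mol.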